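`CC[C@@:5]1(c2cccc(C#N)c2)[CH2:9][C:4](=O)[O:8]1`

How high is the barrier of this step, and by how much does the number depend on the level of theory?

Let us begin with the drawing, before any energy. The starting molecule holds a four-membered ring made of C5, C9, C4 and O8. C5 carries an ethyl group and a benzene ring with a cyano group, and it is bonded to both C9 and O8. C9 is a ring methylene group lying next to C5. C4 is the carbonyl carbon, bonded to C9 and O8, and it keeps its doubly bonded oxygen throughout.

Here is the step: `CC[C@@:5]1(c2cccc(C#N)c2)[CH2:9][C:4](=O)[O:8]1>>CC[C:5](c1cccc(C#N)c1)=[CH2:9].O=[C:4]=[O:8]`.

Read across the arrow and you can count what changes. Two bonds break, C9-C4 and C5-O8. C9-C5 rises to a double bond, and O8-C4 rises to a double bond. The right side therefore holds an alkene bearing the ethyl group and the cyano-substituted benzene ring, plus carbon dioxide.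

The step drawn here, read from left to right, is a loss of carbon dioxide from a beta-lactone ([2+2] cycloreversion to an alkene).

The saddle point and the minima on both sides were optimised at B3LYP-D3(BJ)/def2-SVP in gas phase. Every other level here is a single point on those geometries. That leaves three questions for us. How high is the barrier at the level of the geometries? What do the other levels give? And by how much do their numbers differ from the first one?

Energies are given in electronic energy at B3LYP-D3(BJ)/def2-SVP in the gas phase, unless something else is named, and a barrier is counted from the reactant at its lowest located minimum.

On the optimised structures, the step has a barrier in electronic energy above the reactant at its lowest located minimum at B3LYP-D3(BJ)/def2-SVP in the gas phase that comes to 33.9 kcal/mol. Turning to the first single point, we find a barrier in electronic energy above the reactant at its lowest located minimum at PBE0-D3(BJ)/def2-TZVP//B3LYP-D3(BJ)/def2-SVP in the gas phase that comes to 35.9 kcal/mol. The second single point assigns the step a barrier in electronic energy above the reactant at its lowest located minimum at ωB97M-V/def2-TZVP//B3LYP-D3(BJ)/def2-SVP in the gas phase that comes to 39.4 kcal/mol.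

What about the two ends of the step, apart from the saddle point? Taking the levels in the same order, the calculation starts with a reaction energy in electronic energy between the separate, relaxed molecules of the two sides at B3LYP-D3(BJ)/def2-SVP in the gas phase that comes to -7.8 kcal/mol. Next comes a reaction energy in electronic energy between the separate, relaxed molecules of the two sides at PBE0-D3(BJ)/def2-TZVP//B3LYP-D3(BJ)/def2-SVP in the gas phase that comes to -5.5 kcal/mol. The remaining entry is a reaction energy in electronic energy between the separate, relaxed molecules of the two sides at ωB97M-V/def2-TZVP//B3LYP-D3(BJ)/def2-SVP in the gas phase that comes to -6.7 kcal/mol.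

Now back to your question of how much the barrier depends on the level, taking each single point against the level of the geometries. For the first of them, in electronic energy in the gas phase, the change from B3LYP-D3(BJ)/def2-SVP to PBE0-D3(BJ)/def2-TZVP//B3LYP-D3(BJ)/def2-SVP raises the barrier, counted from the reactant at its lowest located minimum, by 2.0 kcal/mol. For the second, in electronic energy in the gas phase, the change from B3LYP-D3(BJ)/def2-SVP to ωB97M-V/def2-TZVP//B3LYP-D3(BJ)/def2-SVP raises the barrier, counted from the reactant at its lowest located minimum, by 5.4 kcal/mol.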